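In `C/[CH:5]=[CH:2]/[CH:4]=[CH:8]\[C:7](C(F)F)=[C:9]=O` a methyl group sits on C5, at one end of the chain. At the other end stands C9, the ketene carbon, double-bonded to oxygen and to C7. That neighbour, C7, carries a difluoromethyl group, and C8 and C4 each carry only hydrogen.

The reaction as drawn is `C/[CH:5]=[CH:2]/[CH:4]=[CH:8]\[C:7](C(F)F)=[C:9]=O>>C[C@@H:5]1[CH:2]=[CH:4][CH:8]=[C:7](C(F)F)[C:9]1=O`.

The step drawn here, read from left to right, is a six-electron ring closure of a dienylketene to a cyclohexa-2,4-dienone.

Which bonds have to change? One new bond, C9-C5, forms. The ring in `C[C@@H:5]1[CH:2]=[CH:4][CH:8]=[C:7](C(F)F)[C:9]1=O` has six carbon atoms, with the methyl group on the new tetrahedral carbon and the difluoromethyl group on a ring carbon beside the carbonyl. Along the chain the drawing changes as well: C7-C8 and C4-C2 rise to double bonds, while C9-C7, C8-C4 and C2-C5 drop to single bonds.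

Now the transition state. By bond order is meant the Wiberg bond order in the IAO basis, by charge the IAO charge, at B3LYP-D3(BJ)/def2-SVP. How far has C9-C5 come there? The optimised structure has C9-C5 measuring 2.20 Å at the transition state and a C9-C5 bond order of 0.28. The closed ring has C9-C5 measuring 1.54 Å at the product end of the path. C9-C5 stands at 28% of its change in bond order at the transition state. This is an early transition state.

And the bonds of the chain at that point? The transition state has a C7-C8 bond order of 1.25 at the transition state and a C4-C2 bond order of 1.26. Beside them stand a C9-C7 bond order of 1.40, a C8-C4 bond order of 1.57 and a C2-C5 bond order of 1.56. Does anything lie between reactant and product? The path runs in one stage.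

How high is the climb? Energies are given in free energy (harmonic, 1 atm) at ωB97M-V/def2-TZVP//B3LYP-D3(BJ)/def2-SVP in the gas phase, unless something else is named, and a barrier is counted from the reactant at its lowest located minimum. The calculation gives an 11.4 kcal/mol barrier in free energy (harmonic, 1 atm) above the reactant at its lowest located minimum at ωB97M-V/def2-TZVP//B3LYP-D3(BJ)/def2-SVP in the gas phase.

Does a continuum medium move that figure? Going from the gas phase to the SMD (solvation model based on density) continuum model of acetonitrile at B3LYP-D3(BJ)/def2-SVP, in electronic energy, lowers the barrier, counted from the reactant at its lowest located minimum, by 1.5 kcal/mol. For the other medium, going from the gas phase to the SMD (solvation model based on density) continuum model of toluene at B3LYP-D3(BJ)/def2-SVP, in electronic energy, moves the barrier, counted from the reactant at its lowest located minimum, by 0.6 kcal/mol, which counts as about the same.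

Where does the step end? The ring closure comes out with a -25.1 kcal/mol reaction energy in free energy (harmonic, 1 atm) between the separate, relaxed molecules of the two sides at ωB97M-V/def2-TZVP//B3LYP-D3(BJ)/def2-SVP in the gas phase.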